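Two six-membered rings, `COC[C@@H:7]1[CH:8]=[CH:5][CH2:2][O:1][S@:6]1=O` and `CC(=O)[C@@H:7]1[CH:8]=[CH:5][CH2:2][O:1][S@:6]1=O`, differ in one group only. In both, the ring runs from S6 through C7, C8, C5, C2 and O1 back to S6, with a double bond between C8 and C5. The varied group sits directly on C7, one end of a bond that breaks. In one ring it is a methoxymethyl group, with a methylene between C7 and the ether oxygen. In the other it is an acetyl group, with its carbonyl carbon bonded to C7. The methoxymethyl member reacts as drawn here: `COC[C@@H:7]1[CH:8]=[CH:5][CH2:2][O:1][S@:6]1=O>>COC/[CH:7]=[CH:8]/[CH:5]=[CH2:2].O=[S:6]=[O:1]`. The acetyl member has the same reacting atoms. Two bonds break, C7-S6 and C2-O1, and sulfur dioxide leaves a diene behind. C7-C8 rises to a double bond, C5-C2 rises to a double bond, S6-O1 rises to a double bond, and C8-C5 drops to a single bond.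

The forecaster reasoned that the carbonyl on C7 would conjugate with the double bond forming between C7 and C8. The forecaster argued that the same carbonyl would polarise the breaking carbon-sulfur bond and would stabilise its carbon end. The forecaster expected part of this gain to be offset by stabilisation of the reactant and by dipole repulsion with the sulfinyl oxygen. The forecaster reasoned that the methoxymethyl group would offer none of this, its ether oxygen being insulated from C7 by a methylene. The forecaster concluded that the acetyl member would have the lower barrier, by a gap that it estimated.

Energies are given in electronic energy at ωB97M-V/def2-TZVP//B3LYP-D3(BJ)/def2-SVP in the gas phase, unless something else is named, and a barrier is counted from the reactant at its lowest located minimum. On the order of the two barriers: the blind forecast that the acetyl member would have the lower barrier holds: the barrier in electronic energy above the reactant at its lowest located minimum at ωB97M-V/def2-TZVP//B3LYP-D3(BJ)/def2-SVP in the gas phase for the methoxymethyl member, 25.9 kcal/mol, is higher than that for the acetyl member, 22.0 kcal/mol. The blind forecast of 3.0 kcal/mol for the gap by which the acetyl member would lie below the other, both barriers taken in electronic energy above the reactant at its lowest located minimum at ωB97M-V/def2-TZVP//B3LYP-D3(BJ)/def2-SVP in the gas phase, came out 0.9 kcal/mol too small, which counts as a hit. In direct comparison, the barrier in electronic energy above the reactant at its lowest located minimum at ωB97M-V/def2-TZVP//B3LYP-D3(BJ)/def2-SVP in the gas phase of the acetyl member lies 3.9 kcal/mol below that of the methoxymethyl member.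

Bond orders are Wiberg bond orders in the IAO basis and charges are IAO charges, at B3LYP-D3(BJ)/def2-SVP. At each transition state the reacting atoms form a ring of six atoms, exo in both members. The acetyl member is s-cis, its carbonyl oxygen on the same side of its bond to C7 as the forming double bond C7-C8. The varied group stands on C7. The bond to ask about next is C7-S6. How far has it come? The share of its change in bond order that C7-S6 has made at the transition state of the methoxymethyl member, 52%, is smaller than that at the transition state of the acetyl member, 58%. On C7 itself, the charge on C7 at the transition state of the methoxymethyl member, -0.19 e, is more positive than that at the transition state of the acetyl member, -0.25 e. For the other breaking bond and the atoms C2 and S6, the two members are about the same in the share of its change in bond order that C2-O1 has made, the charge on C2 and the charge on S6, all at the transition state. As for the place of the saddle point on the path, the transition state is central in both members. Where the step ends, the reaction energy in electronic energy between the separate, relaxed molecules of the two sides at ωB97M-V/def2-TZVP//B3LYP-D3(BJ)/def2-SVP in the gas phase for the methoxymethyl member, 8.7 kcal/mol, is higher than that for the acetyl member, 4.1 kcal/mol. The two barriers can also be read at the level of the geometries: the barrier in electronic energy above the reactant at its lowest located minimum at B3LYP-D3(BJ)/def2-SVP in the gas phase for the methoxymethyl member, 20.7 kcal/mol, is higher than that for the acetyl member, 15.0 kcal/mol.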